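`C[C:9]#[C:2]C.c1ccc2c(c1)O[B:8]([Br:1])O2`

One methyl group sits on each of C9 and C2, the two carbons of the triple bond, and B8 bears Br1 and two oxygen atoms of a five-membered ring fused to a benzene ring, as drawn in `C[C:9]#[C:2]C.c1ccc2c(c1)O[B:8]([Br:1])O2>>C/[C:9](=[C:2](\C)[Br:1])[B:8]1Oc2ccccc2O1`. The step drawn here, read from left to right, is a haloboration of an alkyne, boron and the halogen adding to one side over four centres. The alkyne has four carbon atoms in a straight chain, with no hydrogen on either C9 or C2, and both molecules are drawn without formal charges. Boron attaches to C9, where C9-B8 forms, and bromine attaches to C2, where C2-Br1 forms; B8-Br1 breaks in the same step. C9-C2, a triple bond in the alkyne, is a double bond in the product. C9 now bears a methyl group and the boron of the ring, C2 a methyl group and Br1, and the drawn double bond has B8 and Br1 cis to each other, with the two methyl groups cis as well. On geometries from B3LYP-D3(BJ)/def2-SVP throughout: electronic energies in the gas phase, with barriers from the separated molecules. This step's barrier reads 18.1 kcal/mol at B3LYP-D3(BJ)/def2-SVP and 23.1 kcal/mol at ωB97M-V/def2-TZVP, a move by +5.0 kcal/mol. In its class 87 steps are computed alike, median move +4.5 kcal/mol; between +3.1 kcal/mol and +5.2 kcal/mol fall eight of ten moves: this step lies inside that span. The barrier at ωB97M-V/def2-TZVP of a next step computed alike is estimated by its barrier at B3LYP-D3(BJ)/def2-SVP with the class's median added, give or take 1.4 kcal/mol: it held in eight of ten or more of these steps. If nothing is added, this step's barrier at B3LYP-D3(BJ)/def2-SVP is 5.0 kcal/mol off the one at ωB97M-V/def2-TZVP; the median puts the sum at 22.6 kcal/mol, a distance of 0.5 kcal/mol: within the allowance. This step is one of the 87 steps counted.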